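Look at the reaction as drawn: `c1c(CNc2ncnc3ccccc23)cc(NC(N(c2[c:2]c(ccc2C)[N+](=O)[O-])C[CH:9]=[CH2:1])=O)cc1>>c1ccc2c(ncnc2c1)NCc1cccc(NC(=O)N2c3[c:2](c([N+](=O)[O-])ccc3C)[C@H:9]([CH2:1])C2)c1`. Start with C2, the ring carbon that carries the unpaired electron and no hydrogen. What are its neighbours? One ring neighbour bears the nitro group, and the other bears a nitrogen. The ring carbon next to that nitrogen-bearing carbon holds a methyl group. And the nitrogen itself? You find three groups on it: the aromatic ring, the carbonyl group of a urea unit, and the allyl group, attached through its methylene carbon. In that allyl group, C9 is the inner alkene carbon and C1 the terminal one. As drawn, the step is an attack of an aryl radical on an allyl group that closes a five-membered ring.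

Now, which bonds change? C9-C2 forms, and the new ring contains the nitrogen and the allyl methylene carbon. C1-C9 drops to a single bond. In the product you see the unpaired electron on C1, a methylene carbon bonded to the new ring.

That leaves you with open questions. How far apart are C9 and C2 at the saddle point? What does the alkene bond look like in that same structure? The optimised saddle point shows C9-C2 at 2.36 Å at the saddle point, next to a C1-C9 distance of 1.34 Å in the transition state. Set the second of these beside a C1-C9 separation of 1.32 Å at the start of the path and a C1-C9 distance of 1.49 Å at the path's product end. The ring bond in the product shows a C9-C2 length of 1.53 Å at the path's end.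

How high is the barrier, and where does the step finish? Now to the energies: the measure is gas-phase free energy (298 K and 1 atm, low modes after Grimme), from the path's first minimum. The origin of energies and structures is a neural network potential, OrbMol v2. The calculation returns a barrier of 3.1 kcal/mol. For the step as a whole, you have a reaction energy of -32.1 kcal/mol from the first minimum to the last. The path began from one starting conformer. The potential stands in for ωB97M-V with def2-TZVPD.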